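`CO[C:6]([CH:4]=[CH2:1])=[CH2:7].c1ccc([CH:9]=[S:2])cc1>>CO[C:6]1=[CH:4][CH2:1][C@@H:9](c2ccccc2)[S:2][CH2:7]1`

`O=C[C:6]([CH:4]=[CH2:1])=[CH2:7].c1ccc([CH:9]=[S:2])cc1>>O=C[C:6]1=[CH:4][CH2:1][C@H:9](c2ccccc2)[S:2][CH2:7]1`

The two reactions drawn here belong to one class: read from left to right, each is a hetero-Diels-Alder reaction of a diene with a thiocarbonyl compound.

The methoxy member and the formyl member share one thiocarbonyl compound, thiobenzaldehyde, in which C9 carries a phenyl ring and a double bond to S2. They also share the carbon chain of the diene, C1, C4, C6, C7, with double bonds at C1-C4 and C6-C7; C1 and C7 are methylene ends, and C4 carries one hydrogen. In both reactions two bonds form, C1-C9 and C7-S2, and no bond breaks outright. C1-C4 drops to a single bond, C6-C7 drops to a single bond, C9-S2 drops to a single bond, and C4-C6 rises to a double bond. The one group that is changed sits on C6: a methoxy group, joined through its oxygen, in the methoxy member, and a formyl group, joined through its carbon, in the formyl member. C6, an inner carbon of the diene, gains no new bond; it stands next to C7, an atom that does. Each product is a ring of six atoms, five carbons and one sulfur, in the sequence S2, C7, C6, C4, C1, C9, with the phenyl ring on C9 and the changed group on C6.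

Two barriers that lie 1.0 kcal/mol or less apart count as too close to call; the zero of both barriers is the separated molecules; the barriers are given in electronic energy, in the gas phase; each structure is the one optimised at B3LYP-D3(BJ)/def2-SVP, whatever the level of its energy.

At M06-2X/def2-TZVP, the methoxy member has a barrier of 10.5 kcal/mol and the formyl member one of 5.7 kcal/mol: the formyl member has the lower barrier, by 4.8 kcal/mol.

For the methoxy member the barrier at ωB97M-V/def2-TZVP is 11.7 kcal/mol, for the formyl member it is 7.2 kcal/mol; the formyl member's is the lower by 4.5 kcal/mol.

From M06-2X/def2-TZVP to ωB97M-V/def2-TZVP the methoxy member's barrier moves by +1.2 kcal/mol and the formyl member's by +1.5 kcal/mol; taken as the formyl member's barrier less the methoxy member's, the gap is -4.8 kcal/mol at M06-2X/def2-TZVP and -4.5 kcal/mol at ωB97M-V/def2-TZVP, a move of 0.3 kcal/mol.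

Taking the counted pairs of the class together, 31 pairs of 52 reactions, the same change of level moves a barrier by 0.7 kcal/mol in the median and a pair's gap by 0.1 kcal/mol, sizes without sign; eight of ten gaps move by 0.2 kcal/mol or less; of the 16 pairs whose gap is called at M06-2X/def2-TZVP, the order at ωB97M-V/def2-TZVP is the same in 14, the reverse in none and too close to call in 2; the class's count takes in this pair too.

With a further pair of the class in view, carry the gap over from M06-2X/def2-TZVP to ωB97M-V/def2-TZVP unchanged and allow 0.2 kcal/mol, which covers eight cases of ten; a single barrier is another matter: its median move, 0.7 kcal/mol, is at least twice the gap's, 0.1 kcal/mol; how true either level is lies outside these numbers.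

Worked on this pair: a move of 0.3 kcal/mol, beyond the allowance of 0.2 kcal/mol; the pair's order holds: the formyl member has the lower barrier at M06-2X/def2-TZVP and at ωB97M-V/def2-TZVP.

How often such an estimate holds was counted on some computed cases of the class; for further cases it may hold less often.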